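Bonds to make in `COC(=O)[C:9](S(C)(=O)=O)=[N+:6]=[N-:3].c1cc([C:5]#[CH:1])ccn1>>COC(=O)[C@@:9]1(S(C)(=O)=O)[N:6]=[N:3][CH:1]=[C:5]1c1ccncc1`: C9-C5 forms and N3-C1 forms, C9-N6 drops to a single bond, and C5-C1 drops to a double bond; no atom leaves either molecule.

The first molecule is a diazo compound. Its dipole runs C9, N6, N3, with a formal plus charge on N6 and a formal minus charge on N3. C9, the carbon end, carries two groups: a methyl ester and a methylsulfonyl group. N3, the nitrogen end, carries no substituent.

The second molecule is a terminal alkyne on a pyridine ring. C5 is the substituted alkyne carbon, joined directly to the ring carbon para to the pyridine nitrogen. C1 is the terminal alkyne carbon and carries one hydrogen. The pyridine ring is the only group next to the alkyne, and it stands on the C5 side.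

What is new in the product is a neutral ring of five atoms, closed through C9, N6, N3, C1 and C5. C9 now has four single bonds and is a stereocentre, C5 has gained a ring neighbour in C9, and C1 has gained one in N3. The formal charges of the dipole are gone.

We have computed 44 reactions of this reaction's class ourselves and counted them into a card (the numbers of one class's reactions, counted together); as drawn, each of them is a 1,3-dipolar cycloaddition of a diazo compound to an alkyne; these reactions all pair a diazo compound with a terminal alkyne; of each the card counts the path that bonds the substituted carbon of the alkyne to the carbon end of the dipole. A barrier counts from the separated molecules; all energies are electronic, at ωB97M-V/def2-TZVP//B3LYP-D3(BJ)/def2-SVP in the gas phase. Eight of ten barriers of the card lie between 12.3 kcal/mol and 18.8 kcal/mol; the median is 15.3 kcal/mol. As an estimate for a member left out, the median of the others has a mean absolute error of 2.6 kcal/mol; for 55% of the members it lies within two kcal/mol. Without this reaction in the count the card's median, its estimate, is 15.0 kcal/mol. 21.3 kcal/mol is the barrier from this reaction's own calculation. Held against the range that eight in ten of the card's barriers fill, this barrier lies over its upper end. The estimate came out 6.3 kcal/mol too low, a miss larger than the card's mean error of 2.6 kcal/mol. At the saddle point, for C9-C5 eight of ten of the card's reactions have 2.24 Å to 2.34 Å, the card estimates 2.27 Å, and the calculation gives 2.33 Å; for N3-C1 eight of ten of the card's reactions have 2.12 Å to 2.33 Å, the card estimates 2.30 Å, and the calculation gives 2.06 Å.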